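Here is one ring that can come apart by two routes. Both routes start from `COc1ccccc1[C:7]1=[CH:1][CH2:9][O:2][S@@:3](=O)[CH2:4]1` and both end at the diene `C=CC(=C)c1ccccc1OC` plus `O=S=O`. Each path is written `COc1ccccc1[C:7]1=[CH:1][CH2:9][O:2][S@@:3](=O)[CH2:4]1>>COc1ccccc1[C:7]([CH:1]=[CH2:9])=[CH2:4].O=[S:3]=[O:2]`; the bonds that change are the same in both, and what differs is the name: endo for one, exo for the other.

I read the drawing the way I read any substrate. The ring has six members, in the order C7, C1, C9, O2, S3, C4. C7 carries the aryl group, with its methoxy group on the neighbouring ring carbon, and C7 is doubly bonded to C1. C4 is a methylene joined to S3 and C7. C9 is a methylene joined to O2 and C1. S3 also carries a second oxygen outside the ring, and that oxygen stays on sulfur throughout.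

Two bonds must break: C4-S3 breaks and C9-O2 breaks. Sulfur then leaves with both its oxygens, and the four carbons stay behind as a chain with C4 and C9 at its ends. What stays has to reorganise. C7-C1 drops to a single bond, C4-C7 rises to a double bond, and C1-C9 rises to a double bond. In the departing molecule, O2-S3 rises to a double bond. The aryl group stays on C7 and plays no part in the list of changing bonds.

For someone holding this ring, the questions are plain. How far have the two breaking bonds stretched at each transition state? How high is each barrier, counted from the shared starting ring? Does the name of the path make a difference to either?

By bond order is meant the Wiberg bond order in the IAO basis, by charge the IAO charge, at B3LYP-D3(BJ)/def2-SVP. Start with the endo path, where the reacting atoms form a ring of six atoms at the transition state. In the optimised structure, the two bonds on their way out stand at 2.21 Å for C4-S3 and 2.00 Å for C9-O2 at the endo transition state. The exo path also has a ring of six reacting atoms, and its optimised structure has 2.22 Å for C4-S3 and 2.04 Å for C9-O2 at the exo transition state. As for where each saddle point lies along the way, the transition state is central in both paths.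

Now for the height of the climb, the figure a synthetic chemist looks for. Energies are given in electronic energy at ωB97M-V/def2-TZVP//B3LYP-D3(BJ)/def2-SVP in the gas phase, unless something else is named, and a barrier is counted from the reactant at its lowest located minimum. Set side by side in the calculation, the barrier in electronic energy above the reactant at its lowest located minimum at ωB97M-V/def2-TZVP//B3LYP-D3(BJ)/def2-SVP in the gas phase on the exo path, 25.5 kcal/mol, and that on the endo path, 24.9 kcal/mol, are about the same. The barrier in electronic energy above the reactant at its lowest located minimum at ωB97M-V/def2-TZVP//B3LYP-D3(BJ)/def2-SVP in the gas phase of the endo path and that of the exo path lie 0.6 kcal/mol apart, which counts as about the same. On that gap, the endo path and the exo path lie too close to name a winner.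

What about the far side of the barrier? Both paths arrive at the same pair of molecules, and the reaction energy in electronic energy between the separate, relaxed molecules of the two sides at ωB97M-V/def2-TZVP//B3LYP-D3(BJ)/def2-SVP in the gas phase on the exo path, 11.1 kcal/mol, and that on the endo path, 11.1 kcal/mol, are about the same.

What sets the two transition states apart? Begin with what they share: the two paths are about the same in the C4-S3 distance, the charge on C4, the charge on C9, the charge on O2 and the charge on S3, all at the transition state. Next, look at the carbon-oxygen bond on its own, the one that goes at C9. C9-O2 at the endo transition state, 2.00 Å, is shorter than that bond at the exo transition state, 2.04 Å.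

One more question remains: how do the two barriers look at the level used for the geometries themselves? The barrier in electronic energy above the reactant at its lowest located minimum at B3LYP-D3(BJ)/def2-SVP in the gas phase on the endo path, 19.6 kcal/mol, is lower than that on the exo path, 20.9 kcal/mol.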